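In `c1cc([C:3]#[C:4][CH2:6][S:9][CH:5]=[CH2:7])co1` a furan ring sits on the alkyne carbon C3. The other alkyne carbon, C4, is bonded to the methylene carbon C6, and C6 is bonded to the sulfur S9. S9 also carries a vinyl group, with C5 on sulfur and C7 as its methylene end. The step as drawn is `c1cc([C:3]#[C:4][CH2:6][S:9][CH:5]=[CH2:7])co1>>c1cc([C:3]([CH2:7][CH:5]=[S:9])=[C:4]=[CH2:6])co1`. The step drawn here, read from left to right, is a propargyl Claisen-type [3,3]-sigmatropic rearrangement to an allene.

Which bonds have to change? C7-C3 forms and S9-C6 breaks. C5-S9 rises to a double bond, C6-C4 rises to a double bond, C3-C4 drops to a double bond, and C7-C5 drops to a single bond. The carbons C3, C4 and C6 end up as an allene. At the transition state the reacting atoms form a ring of six atoms.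

What would one expect from these structures alone? The forecaster reasoned that the electrons would run around a closed loop with nothing ionized and no proton moving, and it expected a single concerted stage. The forecaster judged the sulfur-carbon bond to be long and weak, and it expected S9-C6 to break ahead of the forming of C7-C3. The triple bond next to C6 should spread charge and radical character as that bond loosened. The forecaster judged the new carbon-sulfur double bond to be weak, and it reasoned that the transition state should sit near the middle of the path. The forecaster thought that the loose, dissociative character and the conjugating furan ring would lower the cost of the step somewhat.

Does the path have one stage or several? The blind forecast that the path would run in one stage holds: the path has a single stage.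

Here the level is B3LYP-D3(BJ)/def2-SVP in the gas phase, energies are told in electronic energy and a barrier is measured from the minimum at the reactant end of the path, save where something else is named. Bond orders are Wiberg bond orders in the IAO basis.

Start with C7-C3 and S9-C6. At 24% of the stretch of the path in which the bonds change, the electronic energy at B3LYP-D3(BJ)/def2-SVP in the gas phase is 14.2 kcal/mol above the minimum at the reactant end of the path, with C7-C3 at 2.49 Å (bond order 0.09), S9-C6 at 2.06 Å (0.78).

Where does the transition state lie? The transition state is reached at 49% of the stretch of the path in which the bonds change. The blind forecast that the transition state would be central holds: the two forming and breaking bonds have made 47% of their change in bond order at the transition state, on average: by that measure (under 40% early, over 60% late) it is central; where it lies on the way, in per cent of the stretch, is another measure.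

Do the two bonds change together or one after the other? S9-C6 has made half of its change by 46% of the stretch of the path in which the bonds change. C7-C3 has made half of its change by 54% of that stretch. The blind forecast that S9-C6 would change before C7-C3 along the path has the numbers leaning its way: they put S9-C6 ahead, though not by enough on every measure for a firm call.

How high is the pass? The calculation gives a barrier of 28.6 kcal/mol in electronic energy above the minimum at the reactant end of the path at ωB97M-V/def2-TZVP//B3LYP-D3(BJ)/def2-SVP in the gas phase. Beside it stands a barrier of 22.3 kcal/mol in electronic energy above the minimum at the reactant end of the path at B3LYP-D3(BJ)/def2-SVP in the gas phase. The blind forecast of 28.0 kcal/mol for the barrier in electronic energy above the minimum at the reactant end of the path at B3LYP-D3(BJ)/def2-SVP in the gas phase came out 5.7 kcal/mol too high.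

Back to C7-C3 and S9-C6. At 50% of the stretch of the path in which the bonds change, the electronic energy at B3LYP-D3(BJ)/def2-SVP in the gas phase is 22.3 kcal/mol above the minimum at the reactant end of the path, with C7-C3 at 2.09 Å (bond order 0.41), S9-C6 at 2.36 Å (0.42). At 50% of that stretch the path is not yet at its end: the energy there lies 27.7 kcal/mol above the minimum at the product end of the path. Next comes a reaction energy that comes to -5.4 kcal/mol in electronic energy between the minima at the two ends of the path at B3LYP-D3(BJ)/def2-SVP in the gas phase.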